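What happens in `C[O:4][C@H:1](C)[C:8](N)(N)[CH3:7]>>C[O:4][C:8](N)(N)[CH:1](C)[CH3:7]`, and how much does its barrier depend on the calculation behind it?

Start with the bonds: C1-C7 and C8-O4 have to form, C8-C7 and C1-O4 have to break. The steps classed with this one are steps that start from one molecule, taken from two public data sets and computed anew; they share one pattern of bonds with it: a carbon-carbon bond forms, a carbon-oxygen bond forms, a carbon-carbon bond breaks and a carbon-oxygen bond breaks. In the steps of one class the same bonds change and the same ones share an atom; the members have at most 10 non-hydrogen atoms.

Now take the reactant atom by atom. It is an open-chain molecule with no formal charge. C1 is a stereocentre: it bears one hydrogen, a methyl group, the oxygen O4 and the neighbouring carbon C8. O4 is the oxygen of a methoxy group, and it links that group's methyl carbon to C1. C8 bears no hydrogen; its four neighbours are C1, two amino groups and the methyl carbon C7. The two carbons C1 and C8 exchange a pair of groups: the methyl group C7 passes from C8 to C1, and the methoxy oxygen O4 passes from C1 to C8. At the saddle point the reacting atoms C1, C7, C8 and O4 form a ring of four atoms. In the product, the new bond C1-C7 gives C1 two methyl groups beside its hydrogen, with no stereocentre at C1, and the new bond C8-O4 gives C8 a methoxy group beside its two amino groups.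

Geometries from B3LYP-D3(BJ)/def2-SVP; on them electronic energies in the gas phase, barriers from the minimum at the reactant end of the path. +5.9 kcal/mol: by so much this step's barrier moves from B3LYP-D3(BJ)/def2-SVP, 83.7 kcal/mol, to ωB97M-V/def2-TZVP, 89.6 kcal/mol. Eight of ten of the 95 steps of its class computed alike show a move between +1.5 kcal/mol and +8.1 kcal/mol, with a median of +4.9 kcal/mol: this step lies inside that span. For a next step of this class computed alike: add the class's median to the barrier at B3LYP-D3(BJ)/def2-SVP and allow for 3.4 kcal/mol: in eight of ten or more of these steps the sum lay that near the barrier at ωB97M-V/def2-TZVP. For this step the sum of 83.7 kcal/mol and the median is 88.6 kcal/mol; the barrier at ωB97M-V/def2-TZVP is 89.6 kcal/mol, 1.0 kcal/mol away, within the allowance; without the median the distance is 5.9 kcal/mol. The 95 steps counted include this step.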